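`CC(=O)NC[C@H]1CN(c2ccc([C:6](C)=[O:4])c(Cl)c2)C(=O)O1.[RuH:1]<-1<-2<-3<-4<-56(<-[c]7([cH]5[cH]4[c]1(C(C)C)[cH]2[cH]37)C)<-[NH:3](CC[O]6)C`

The organic partner is an aryl methyl ketone, with carbonyl C6-O4 on a chlorinated benzene ring, and that ring is bound through its carbon across from the ketone to the nitrogen of an oxazolidinone carrying an acetamidomethyl group. The chlorine sits on the ring carbon beside the ketone. This ketone meets a ruthenium hydride complex in the step `CC(=O)NC[C@H]1CN(c2ccc([C:6](C)=[O:4])c(Cl)c2)C(=O)O1.[RuH:1]<-1<-2<-3<-4<-56(<-[c]7([cH]5[cH]4[c]1(C(C)C)[cH]2[cH]37)C)<-[NH:3](CC[O]6)C>>CC(=O)NC[C@H]1CN(c2ccc([C@H:6](C)[OH:4])c(Cl)c2)C(=O)O1.[Ru:1]<-1<-2<-3<-4<-56(<-[cH]7[cH]1[c]5([cH]4[cH]3[c]27C)C(C)C)[N:3](C)CC[O]6`. The change drawn is a transfer of two hydrogens, one from ruthenium and one from nitrogen, to a carbonyl group. As drawn, C6-H1 and O4-H3 form, and Ru1-H1 and N3-H3 break. The source of both energies and geometries is OrbMol v2 (a neural network potential). The ligands of Ru1 at the start include cymene and an amino alkoxide. Ru1 also holds the hydride H1, while N3 carries H3 and a methyl group, and an ethylene chain joins N3 to the alkoxide oxygen. In the end drawing C6 holds the former H1 beside its methyl group and aryl ring, O4-H3 is a hydroxyl group, and N3 has given up its hydrogen while staying on Ru1.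

Do the partners stay together at the ends of the step? Which side of C6 does the aromatic ring take relative to the cymene? Do H1 and H3 travel as a pair, or does an intermediate stand between them? The three points answer in turn.

At the start and at the end the two molecules form a single complex. No bond lengths are given for the start and the end, as too few were checked. At the saddle point Ru1-H1 stands at 1.74 Å, and C6-H1 is 1.43 Å at the saddle. At the transition state N3-H3 reads 1.05 Å, and O4-H3 is 1.66 Å at the saddle. O4-C6 measures 1.27 Å at the transition state, and Ru1-N3 stands at 2.14 Å in the transition state. The angle Ru1-H1-C6 measures 153° at the saddle point, and at the saddle point the angle N3-H3-O4 comes to 162°. The saddle point belongs to the move of the hydride, with the proton still on nitrogen. The aromatic ring on C6 points away from the ring ligand of Ru1, and the opposite arrangement was not computed. The path runs through to the alcohol, and it is less sure that no ion pair, with the hydride alone moved, lies on the way behind a saddle point of its own.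

OrbMol v2 was fitted to ωB97M-V/def2-TZVPD, and a small network taught at this level on similar steps corrected the electronic energies. Electronic energies contain no zero-point energy, while a hydrogen moves in this step. The scale is gas-phase electronic energy, from the starting form. The step takes a climb of 11.8 kcal/mol to the saddle point. Only one starting conformer and arrangement of the partners was followed. The second minimum sits 1.6 kcal/mol below the first. The earlier and later steps of the cycle were left out.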